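The problem as it is set: two reactants combine into one product, `[H]/[N:9]=[NH+:8]/[CH2-:1].[H]/[O+]=[C:5](\[CH2-])[C:7](N)=O>>C=[C:5](O)[CH2:1][NH:8][NH:9][C:7](N)=O`. How high is the barrier, and where between the two sides does the transition state stand? On the convention of the answer: barriers are counted from the separate reactants, each as the data set optimised it on its own; unless something else is named they are given in electronic energy, in the gas phase, at B3LYP-D3/TZVP. The energies are the RGD1 data set's own, at B3LYP-D3/TZVP; the set assigned the saddle point to this reaction with a trained classifier and reports no path followed from it at a DFT level; bond orders and charges are ours, at B3LYP-D3(BJ)/def2-SVP on the data set's geometries.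

What has to be known at the start is which bonds change, and that can be read off the drawn structures. One reactant, `[H]/[N:9]=[NH+:8]/[CH2-:1]`, is a chain of three heavy atoms: the methylene carbon C1, the positively charged N8 and the terminal N9. The other, `[H]/[O+]=[C:5](\[CH2-])[C:7](N)=O`, has C5 bonded to a protonated oxygen, to a methylene carbon with a negative formal charge and to the carboxamide carbon C7. In the product `C=[C:5](O)[CH2:1][NH:8][NH:9][C:7](N)=O`, C1 is bonded to C5 and N9 to C7, while C5 and C7 are bonded to each other no more. So C1-C5 forms, N9-C7 forms and C7-C5 breaks. The reacting atoms C1, N8, N9, C7 and C5 make a ring of five atoms at the saddle point.

What would one say about the barrier with the structures alone? The forecaster reasoned that both reactants carry separated charges and that the attraction between C1 and C5 should make the approach cheap. It reasoned that the cost should lie in breaking C7-C5 while handing C7 to N9, with N9 expected to be a weak nucleophile. The forecaster concluded that the barrier should be a middling one. What does the calculation give? It gives a 46.6 kcal/mol barrier in electronic energy at B3LYP-D3/TZVP in the gas phase (above the separate reactants, each as the data set optimised it on its own). On the height of the barrier: the blind forecast of 19.0 kcal/mol for the barrier in electronic energy at B3LYP-D3/TZVP in the gas phase (above the separate reactants, each as the data set optimised it on its own) came out 27.6 kcal/mol too low.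

What stands on the other side of the saddle point? The calculation gives a reaction energy of -44.9 kcal/mol in electronic energy at B3LYP-D3/TZVP in the gas phase (between the molecules of the two sides, each as the data set optimised it on its own). For the way back it gives a reverse barrier of 91.5 kcal/mol in electronic energy at B3LYP-D3/TZVP in the gas phase (above the product as the data set optimised it on its own).

Next, how do the three bonds look at the saddle point? The forecaster expected C1-C5 to stand at the distance usual for a carbon attacking a carbon. It reasoned that C7 should keep part of its bonding to C5 while it begins to bind N9, so that C7-C5 should be stretched yet still present. The calculated geometry has C1-C5 at 2.17 Å and N9-C7 at 1.53 Å and C7-C5 at 1.86 Å at the transition state. For the new carbon-carbon contact, the forecast of 2.20 Å for C1-C5 came out 0.03 Å too long, which counts as a hit. For the bond that is given up, the forecast of 1.90 Å for C7-C5 came out 0.04 Å too long, which counts as a hit.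

Lengths alone do not say how far each bond has come, and for that a definition is needed: by bond order is meant the Wiberg bond order in the IAO basis, by charge the IAO charge, at B3LYP-D3(BJ)/def2-SVP on the data set's geometries. On each bond's share of its change: N9-C7 has made 79% of its change in bond order at the transition state, and C1-C5 has made 33% of its change in bond order. For the bond to be given up, C7-C5 has made 42% of its change in bond order. Between the two new bonds, N9-C7 is further along than C1-C5 at the transition state. How evenly is the change spread? The calculation gives a synchronicity of 0.73 at the transition state. As for the position of the transition state between the two sides, the three forming and breaking bonds have made 51% of their change in bond order on average at the transition state, and the saddle point is central.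

In short: a barrier of 46.6 kcal/mol in electronic energy at B3LYP-D3/TZVP in the gas phase (above the separate reactants, each as the data set optimised it on its own); a central transition state.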